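`Br[C:4]#[N+:5][O-:9].CC[CH:7]=[S:8]>>CC[C@H:7]1[O:9][N:5]=[C:4](Br)[S:8]1`

`[CH:4]#[N+:5][O-:9].CC[CH:7]=[S:8]>>CC[C@@H:7]1[O:9][N:5]=[CH:4][S:8]1`

Taken from left to right as drawn, the one reaction is a 1,3-dipolar cycloaddition of a nitrile oxide to a thiocarbonyl group and so is the other.

The single change between the two structures: the group on C4 is bromine in the bromo member and hydrogen in the hydrogen member. On the left-hand side of each reaction stand two separate molecules: the nitrile oxide, with C4 triply bonded to N5, O9 on N5, a positive formal charge on N5 and a negative one on O9; and the thiocarbonyl compound, with C7 doubly bonded to S8 and an ethyl group on C7. On the right-hand side stands one molecule, a five-membered ring of C4, N5, O9, C7 and S8. The right-hand side has two bonds that the left-hand side lacks, C4-S8 and O9-C7. No bond is gone altogether: C4-N5 is a double bond on the right, S8-C7 a single bond, and the formal charges on N5 and O9 are gone. In both members the changed group stands on C4 on each side, directly on an atom whose bonds change.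

Right-hand side less left-hand side, taken between the separate, relaxed molecules of the two sides: that is either member's reaction energy; the level B3LYP-D3(BJ)/def2-SVP and the gas phase are common to the four reaction energies; lower means further towards the negative; at 1.0 kcal/mol or less apart, two reaction energies are too close to call; reactants and products keep the structures optimised at B3LYP-D3(BJ)/def2-SVP, where their harmonic frequencies are computed as well; free energy is meant at 298.15 K, with each molecule as an ideal gas at 1 atm; where two molecules become one, the free motion of two is traded for vibration in one, and the entropy so lost puts the reaction energy in free energy above the electronic one. The bromo member's reaction energy in electronic energy amounts to -48.4 kcal/mol, the hydrogen member's to -43.0 kcal/mol: the bromo member is lower in reaction energy by 5.4 kcal/mol. The reaction energies in free energy are -31.8 kcal/mol (the bromo member) and -26.4 kcal/mol (the hydrogen member); the bromo member's reaction energy is the lower of the two, by 5.4 kcal/mol. The difference, the hydrogen member's reaction energy less the bromo member's, is what a formal exchange would cost or give: the hydrogen member's reaction forwards together with the bromo member's backwards. Between electronic energy and free energy the shifts in reaction energy are +16.6 kcal/mol for the bromo member, +16.6 kcal/mol for the hydrogen member; the difference is +5.4 kcal/mol both times: unchanged to the tenth. Within the class (83 counted pairs from 59 reactions), 0.8 kcal/mol is the median size of a difference's change, 16.4 kcal/mol that of a reaction energy's shift; in eight pairs out of ten the change is 1.0 kcal/mol or less; a lower member can be named in electronic energy in 55 pairs: in free energy the same member is lower in 53, the other in none, and the call is too close in 2; this pair is part of that count. Looking ahead to the next pair of this class, the difference in free energy can be put equal to the one in electronic energy, a rule that is off by 1.0 kcal/mol or less eight times out of ten; the ranking is kept in 53 of 55 ranked pairs; single reaction energies are shifted at least twice as much, 16.4 kcal/mol against 0.8 kcal/mol in the median; the counts compare one setting with the other and give no verdict on the harmonic treatment. The rule holds exactly here: the difference is the same to the tenth at both settings; and the bromo member keeps the lower reaction energy from electronic energy to free energy.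

How often such an estimate holds was counted on some computed cases of the class; for further cases it may hold less often.

On the same geometries the more reliable ωB97M-V/def2-TZVP gives electronic reaction energies of -55.9 kcal/mol for the bromo member and -49.1 kcal/mol for the hydrogen member.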